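How high is the barrier of this ring closure, and what does the top of the climb look like? The drawing sets out the partners.

`[Au+:7]<-1(<-[C:6](c2c3c(ccc(=[O:1])c2[NH2:5])CC[C@@H]2[C@@H]3CC[C@]3(C)[C@@H](O)CC[C@@H]23)#[C:4]1C)<-[P:3](c1ccccc1)(c1ccccc1)c1ccccc1>>[Au:7](<-[P:3](c1ccccc1)(c1ccccc1)c1ccccc1)[C:6]1=[C:4](C)[NH2+:5]c2c(=[O:1])ccc3CC[C@H]4[C@H]5[C@@](C)([C@@H](O)CC5)CC[C@@H]4c3c12`

The step is the attack of an ortho heteroatom on an aryl alkyne bound to gold. In the starting complex Au7 carries triphenylphosphine. The same gold holds the alkyne C6-C4 side-on, and these two ligands make up its whole coordination sphere. The origin of both energies and geometries is OrbMol v2, a neural network potential. The whole bears one positive charge overall, with no counterion.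

In the organic part, C4 bears a methyl group, while C6 is bonded to a carbon of a seven-membered ring. The neighbouring ring carbon carries the amino group at N5, with H5 as one of its hydrogens, and the next ring carbon along is the carbonyl carbon bonded to O1. This ring is fused to a steroid frame that ends in a secondary alcohol on its five-membered ring. In the drawing C4-N5 forms, and Au7-C4 breaks. The new ring has five members: N5, C4, C6 and the ring carbons between them. At the finish, gold sits on C6 and keeps its phosphine.

The drawing leaves the course of the step open. How far apart are C4 and N5 at the top? How far has gold left C4 by then, and how tightly does it hold C6? Does C6-C4 still look like an alkyne at the top, and what happens to the angle at C6? Does the line through gold hold? Does H5 keep its contact with O1? What does the climb cost, and what comes back at the finish?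

The three points answer in turn. C4-N5 moves from 2.22 Å at the top to 1.48 Å at the finish. Au7-C4 is 2.27 Å at the outset, 2.63 Å at the top and 3.01 Å at the finish. Au7-C6 goes from 2.34 Å at the outset to 2.12 Å at the top and to 2.08 Å at the finish. C6-C4 measures 1.26 Å at the top, against 1.23 Å at the outset and 1.34 Å at the finish. At the top the angle Au7-C6-C4 comes to 99°; it is 71° at the outset and 122° at the finish. The angle P3-Au7-C6 is 176° both at the top and at the finish. The distance H5···O1 stands at 2.1 Å at the top, against 2.0 Å at the outset and 2.5 Å at the finish.

The energies come next. OrbMol v2 imitates ωB97M-V/def2-TZVPD; a small network trained at this level on similar steps corrected its electronic energies. The electronic energies hold no zero-point energy. Counting starts at the starting form, with gas-phase electronic energy, save where noted. The step demands a climb of 16.0 kcal/mol in electronic energy to the saddle point. A single starting conformer stands behind the barrier. Counted from the start, the final form is 12.9 kcal/mol lower in electronic energy. The thermal terms were taken from the uncorrected potential. The same top then carries 17.9 kcal/mol as the free energy of activation at 298 K and one atmosphere (low modes after Grimme). In free energy at 298 K, the end minus the start is -8.7 kcal/mol.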